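Exam question: follow the step `CC[C:2]#[N+:8][CH2-:7].C/[CH:9]=[CH:5]/C1OCCO1>>CC[C:2]1=[N:8][CH2:7][C@@H:9](C)[C@@H:5]1C1OCCO1` from the two partners to the new ring, and state where its transition state lies and how high its barrier stands.

Answer: two bonds have to be made, C2-C5 and C7-C9, and no bond is drawn as breaking. C5-C9, the double bond of the alkene, drops to a single bond, and C2-N8 drops from a triple to a double bond. The nitrile ylide `[CH2-:7][N+:8]#[C:2]CC` is a chain of three atoms: the methylene end C7 with its formal negative charge, N8 with its formal positive charge, and C2, which carries the ethyl group and is tied to N8 by a triple bond. The alkene `C/[CH:9]=[CH:5]/C1OCCO1` holds its double bond between C9, which carries a methyl group, and C5, which carries a ring with two oxygen atoms. The two ends of the chain are the atoms that gain new partners: C2 bonds to C5, and C7 bonds to C9. The ylide brings C2, N8 and C7 into the new ring, and the alkene brings C5 and C9. The product `CC[C:2]1=[N:8][CH2:7][C@@H:9](C)[C@@H:5]1C1OCCO1` holds two five-membered rings. In it the methyl group stays on C9, the ring with the two oxygen atoms stays on C5, and the ethyl group stays on C2. C5 and C9 are drawn as stereocentres there.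

The step drawn here, read from left to right, is a 1,3-dipolar cycloaddition of a nitrile ylide to an alkene.

Two conventions are needed for the path. For the energies, unless something else is named, barriers are counted from the complex of the two partners and given in electronic energy, in the gas phase, at B3LYP-D3(BJ)/def2-SVP. For the bonds, by bond order is meant the Wiberg bond order in the IAO basis, by charge the IAO charge.

Where does the transition state lie? 39% of the stretch of the path in which the bonds change lies before the transition state. C2 and C7 are the atoms of the ylide in the two new contacts, and C5 and C9 are those of the alkene. The distances to look at are those of C2-C5 and C7-C9: the point at 39% of the stretch of the path in which the bonds change has an electronic energy at B3LYP-D3(BJ)/def2-SVP in the gas phase of 9.2 kcal/mol above the complex of the two partners, with 2.44 Å for C2-C5 (bond order 0.21), 2.54 Å for C7-C9 (0.22).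

How high is that barrier? The climb comes out as a 9.2 kcal/mol barrier in electronic energy above the complex of the two partners at B3LYP-D3(BJ)/def2-SVP in the gas phase. Beside it stands an 11.0 kcal/mol barrier in electronic energy above the complex of the two partners at ωB97M-V/def2-TZVP//B3LYP-D3(BJ)/def2-SVP in the gas phase.

What share of their change in bond order have the forming bonds made at that saddle point? The two forming bonds have made 22% of their change in bond order at the transition state, on average: by that measure (under 40% early, over 60% late) it is early; where it lies on the way, in per cent of the stretch, is another measure. The path runs in one stage.

Turn again to C2-C5 and C7-C9: the point at 100% of the stretch of the path in which the bonds change has an electronic energy at B3LYP-D3(BJ)/def2-SVP in the gas phase of 46.6 kcal/mol below the complex of the two partners, with 1.75 Å for C2-C5 (bond order 0.90), 1.60 Å for C7-C9 (0.95). From the point at 100% of that stretch the energy has 19.1 kcal/mol yet to fall to the minimum at the product end of the path. The calculation gives a -65.7 kcal/mol reaction energy in electronic energy between the minima at the two ends of the path at B3LYP-D3(BJ)/def2-SVP in the gas phase. On the same geometries the more reliable ωB97M-V/def2-TZVP gives this step a reaction energy of -73.2 kcal/mol.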